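What sits on the atoms that react? The ring of `CC(=O)OC[c:8]1[n:2][n:4][n:6](C)[n:7]1` has five atoms: one carbon, C8, and four nitrogens. C8 carries a methylene that ties it to the ester group. N6 carries a methyl group. N2, N4 and N7 carry no group at all.

What is drawn to happen? The step as drawn is `CC(=O)OC[c:8]1[n:2][n:4][n:6](C)[n:7]1>>CC(=O)OC[C:8]#[N+:7][N-:6]C.[N:2]#[N:4]`. C8-N2 breaks and N6-N4 breaks. N2 and N4 leave as a separate molecule with a triple bond between them. The remaining chain has a triple bond between C8 and N7, a positive formal charge on N7 and a negative one on N6. The step drawn here, read from left to right, is a loss of dinitrogen from a 2,5-disubstituted tetrazole to a nitrile imine.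

How costly should this be? The forecaster reasoned that the ring must give up its aromatic stabilisation before the new triple bonds are complete. The forecaster judged that the substituents would matter only modestly. The forecaster reasoned that the strong triple bond of dinitrogen would be set against that stabilisation, two lost sigma bonds and a charge-separated dipole. The forecaster concluded that the step should be uphill in electronic energy. The forecaster expected the barrier to lie above the reaction energy.

How high does the saddle point stand? The level is ωB97M-V/def2-TZVP//B3LYP-D3(BJ)/def2-SVP in the gas phase and the energies are given in electronic energy, unless something else is named; a barrier is counted from the reactant at its lowest located minimum. The calculation finds a barrier of 51.3 kcal/mol in electronic energy above the reactant at its lowest located minimum at ωB97M-V/def2-TZVP//B3LYP-D3(BJ)/def2-SVP in the gas phase. The blind forecast of 42.0 kcal/mol for the barrier in electronic energy above the reactant at its lowest located minimum at ωB97M-V/def2-TZVP//B3LYP-D3(BJ)/def2-SVP in the gas phase lies 9.3 kcal/mol under the calculated value.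

What does the kind of energy do to that figure? The first correction brings a barrier of 47.4 kcal/mol in electronic energy with zero-point energy above the reactant at its lowest located minimum at ωB97M-V/def2-TZVP//B3LYP-D3(BJ)/def2-SVP in the gas phase. Next comes a barrier of 48.1 kcal/mol in enthalpy above the reactant at its lowest located minimum at ωB97M-V/def2-TZVP//B3LYP-D3(BJ)/def2-SVP in the gas phase. The count then reaches a barrier of 46.4 kcal/mol in free energy (harmonic, 1 atm) above the reactant at its lowest located minimum at ωB97M-V/def2-TZVP//B3LYP-D3(BJ)/def2-SVP in the gas phase. A change of standard state gives a barrier of 46.4 kcal/mol in free energy (harmonic, 1 M) above the reactant at its lowest located minimum at ωB97M-V/def2-TZVP//B3LYP-D3(BJ)/def2-SVP in the gas phase.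

The treatment of low modes after Grimme gives each vibration an entropy between that of a harmonic oscillator and that of a free rotor, the softer the vibration the closer to the rotor, while zero-point energy and enthalpy stay harmonic. That treatment yields a barrier of 46.5 kcal/mol in free energy (low modes after Grimme, 1 atm) above the reactant at its lowest located minimum at ωB97M-V/def2-TZVP//B3LYP-D3(BJ)/def2-SVP in the gas phase. Its companion at the other standard state is a barrier of 46.5 kcal/mol in free energy (low modes after Grimme, 1 M) above the reactant at its lowest located minimum at ωB97M-V/def2-TZVP//B3LYP-D3(BJ)/def2-SVP in the gas phase.

From where is the count made? It can also start where the path itself starts, and then the calculation has a barrier of 51.3 kcal/mol in electronic energy above the minimum at the reactant end of the path at ωB97M-V/def2-TZVP//B3LYP-D3(BJ)/def2-SVP in the gas phase.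

Where does the step lead? The path ends with a 25.2 kcal/mol reaction energy in electronic energy between the minima at the two ends of the path at ωB97M-V/def2-TZVP//B3LYP-D3(BJ)/def2-SVP in the gas phase. A second level gives a 23.9 kcal/mol reaction energy in electronic energy between the minima at the two ends of the path at B3LYP-D3(BJ)/def2-SVP in the gas phase. A third figure is a 26.8 kcal/mol reaction energy in electronic energy between the separate, relaxed molecules of the two sides at ωB97M-V/def2-TZVP//B3LYP-D3(BJ)/def2-SVP in the gas phase. The blind forecast of 25.0 kcal/mol for the reaction energy in electronic energy between the separate, relaxed molecules of the two sides at ωB97M-V/def2-TZVP//B3LYP-D3(BJ)/def2-SVP in the gas phase lies 1.8 kcal/mol under the calculated value and counts as a hit.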